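Before anything is computed, what does the drawing itself settle? The reaction is `C1C[N+:2]([O-:5])=[CH:1]C1.C[C:9](C)=[CH:3]C(F)(F)F>>C[C:9]1(C)[O:5][N:2]2CCC[C@H:1]2[C@@H:3]1C(F)(F)F`. The ends of the nitrone are C1 and O5, with N2 between them. On the alkene, C9 carries two methyl groups, and C3 carries a hydrogen and the trifluoromethyl group. The second member brings the alkene `C[C:9](C)=[CH:3]C(=O)C(F)(F)F`, with a trifluoroacetyl group on C3 in that position. Nothing else differs. The varied group stands directly on C3, an atom that gains a bond. C1-C3 forms there, and O5-C9 forms at the other end of the alkene.

What should such a change do? The forecaster reasoned that electron flow from the nitrone into the alkene would govern the reaction. It thought that anything lowering the acceptor level of the alkene should lower the barrier. The forecaster argued that the trifluoroacetyl group would accept charge by conjugation, whereas the trifluoromethyl group would withdraw only inductively. It expected the trifluoroacetyl member to have the lower barrier, and it guessed a definite size for the gap.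

First the convention: energies are given in electronic energy at ωB97M-V/def2-TZVP//B3LYP-D3(BJ)/def2-SVP in the gas phase and a barrier is counted from the separated molecules, unless something else is named. The blind forecast that the trifluoroacetyl member would have the lower barrier holds: the barrier in electronic energy above the separated molecules at ωB97M-V/def2-TZVP//B3LYP-D3(BJ)/def2-SVP in the gas phase for the trifluoroacetyl member, 3.2 kcal/mol, is lower than that for the trifluoromethyl member, 8.8 kcal/mol. On the width of the gap, the blind forecast of 3.0 kcal/mol for the gap by which the trifluoroacetyl member would lie below the other, both barriers taken in electronic energy above the separated molecules at ωB97M-V/def2-TZVP//B3LYP-D3(BJ)/def2-SVP in the gas phase, came out 2.6 kcal/mol too small. In the calculation, the barrier in electronic energy above the separated molecules at ωB97M-V/def2-TZVP//B3LYP-D3(BJ)/def2-SVP in the gas phase of the trifluoroacetyl member lies 5.6 kcal/mol below that of the trifluoromethyl member. And at the level that produced the geometries? The barrier in electronic energy above the separated molecules at B3LYP-D3(BJ)/def2-SVP in the gas phase for the trifluoromethyl member, 3.0 kcal/mol, is higher than that for the trifluoroacetyl member, 0.0 kcal/mol.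

A barrier is one number per member. What has to be known next is how each transition state is built, and for that the measures need defining: the charges are IAO charges and the bond orders are of Wiberg's kind, in the IAO basis, at B3LYP-D3(BJ)/def2-SVP. The changed atom raises the obvious question: how long is C1-C3 at each saddle point? C1-C3 at the transition state of the trifluoroacetyl member, 2.31 Å, is longer than that bond at the transition state of the trifluoromethyl member, 2.21 Å. One bond cannot be judged alone, so what of O5-C9? O5-C9 at the transition state of the trifluoroacetyl member, 1.79 Å, is shorter than that bond at the transition state of the trifluoromethyl member, 2.03 Å. Lengths alone can mislead. How do the two new bonds stand within each member? O5-C9 and C1-C3 are about equally far along at the transition state of the trifluoromethyl member, and O5-C9 is further along than C1-C3 at the transition state of the trifluoroacetyl member. And where does each saddle point sit along its path? The transition state of the trifluoromethyl member is early, and the transition state of the trifluoroacetyl member is central. Does the end of the step differ as well? The reaction energy in electronic energy between the separate, relaxed molecules of the two sides at ωB97M-V/def2-TZVP//B3LYP-D3(BJ)/def2-SVP in the gas phase for the trifluoroacetyl member, -31.8 kcal/mol, is higher than that for the trifluoromethyl member, -36.8 kcal/mol.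

Charges remain to be checked, atom by atom. Start with the nitrone: the charge on C1 at the transition state of the trifluoroacetyl member, 0.01 e, is more positive than that at the transition state of the trifluoromethyl member, -0.02 e, and the charge on O5 at the transition state of the trifluoromethyl member, -0.43 e, is more negative than that at the transition state of the trifluoroacetyl member, -0.38 e. On C3, the atom that bears the change, the charge on C3 at the transition state of the trifluoromethyl member, -0.28 e, and that at the transition state of the trifluoroacetyl member, -0.30 e, are about the same. That leaves C9, the carbon with the two methyl groups: the charge on C9 at the transition state of the trifluoromethyl member, 0.13 e, is more negative than that at the transition state of the trifluoroacetyl member, 0.19 e. Does the charge on C9 go along with the barrier in this pair?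

In this pair the lower barrier in electronic energy above the separated molecules at ωB97M-V/def2-TZVP//B3LYP-D3(BJ)/def2-SVP in the gas phase goes with the more positive charge on C9 at the transition state.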